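The ring in which the bonds change has five atoms at the saddle point, and all five carry labels in the reaction as drawn: `[N-:2]=[N+:8]=[O:3].CC(=O)O[C:1]1=[CH:4]CCC1>>CC(=O)O[C@:1]12CCC[C@H:4]1[O:3][N:8]=[N:2]2`.

The step drawn here, read from left to right, is a 1,3-dipolar cycloaddition of nitrous oxide to an alkene.

Which atoms does each molecule bring to that ring? Nitrous oxide, `[N-:2]=[N+:8]=[O:3]`, brings all three of its atoms, the chain N2, N8, O3. N2 stands at one end and carries the formal negative charge. N8 stands in the middle and carries the formal positive charge. O3 stands at the other end and has no formal charge. As drawn, N8 is joined to each of its two neighbours by a double bond.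

The alkene, `CC(=O)O[C:1]1=[CH:4]CCC1`, brings two atoms, C1 and C4, joined by the double bond of a five-membered carbon ring. The other three atoms of that ring are methylene groups.

What sits at those two carbons? C1 bears the acetate group through the single-bonded oxygen of the ester, and it has no hydrogen. C4 bears one hydrogen. Each of the two carbons also has one methylene group of the ring as a neighbour.

Which bonds change? Two bonds form: O3-C4 is a new bond, and N2-C1 is a new bond. O3 thus bonds to the carbon that bears the hydrogen, and N2 to the carbon that bears the acetate group. C4-C1 drops to a single bond, and O3-N8 drops to a single bond.

What is new in the product, `CC(=O)O[C@:1]12CCC[C@H:4]1[O:3][N:8]=[N:2]2`? A second five-membered ring, made of C1, C4, O3, N8 and N2, now shares one edge with the carbon ring. The formal charges are gone. C1 now bears nitrogen beside the acetate oxygen, C4 bears oxygen beside its hydrogen, and both carbons are stereocentres as drawn.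

Both barriers count from the separated molecules, at B3LYP-D3(BJ)/def2-SVP in the gas phase, with geometries and harmonic frequencies of that level; in this class two molecules meet at the saddle point.

Added here is the change in zero-point energy, the energy that a molecule's vibrations keep even at absolute zero.

The barrier goes from 23.0 kcal/mol in electronic energy to 23.8 kcal/mol with zero-point energy: by +0.8 kcal/mol.

76 reactions of the class are counted: their median correction is +0.8 kcal/mol, and four of five run from +0.5 kcal/mol to +1.1 kcal/mol.

For a further reaction of the class: its electronic barrier plus 0.8 kcal/mol, margin 0.3 kcal/mol: enough in at least four of five counted reactions.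

23.0 kcal/mol plus 0.8 kcal/mol makes 23.8 kcal/mol; computed: 23.8 kcal/mol; the gap, 0.0 kcal/mol, lies inside the margin.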